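In `CC[C:7]1=[CH:3][C@H:6]2[N:10]=[N:2][C@:11]1(C)[N:5]=[N:4]2>>CC[c:7]1[c:11](C)[n:2][n:10][cH:6][cH:3]1.[N:4]#[N:5]` the bonds that have to be broken are C11-N5 and N4-C6, and no bond forms between atoms not already joined. The step drawn here, read from left to right, is a retro-Diels-Alder loss of dinitrogen from the bicyclic adduct of an azine and an alkyne. The reactant `CC[C:7]1=[CH:3][C@H:6]2[N:10]=[N:2][C@:11]1(C)[N:5]=[N:4]2` has two bridgehead carbons, C6 and C11, linked by three bridges of two atoms each, all drawn with a double bond: C7-C3, N10-N2 and N5-N4. Bridgehead C6 carries a hydrogen and bridgehead C11 a methyl group; in the carbon bridge, C7, bonded to C11, carries an ethyl group, and C3, bonded to C6, carries a hydrogen. N5 is attached to C11 and N4 to C6, and cleavage of C11-N5 and N4-C6 releases that bridge as dinitrogen `[N:4]#[N:5]`, in which N5-N4 is a triple bond. The other product is the six-membered ring `CC[c:7]1[cH:3][cH:6][n:10][n:2][c:11]1C`, with N2 and N10 adjacent. Its bonds C11-N2, C11-C7, C6-N10 and C6-C3, single in the reactant, gain double-bond character, while N10-N2 and C7-C3 give up double-bond character. C6 now bears two ring neighbours and its hydrogen, C11 two ring neighbours and its methyl group. In this class one molecule passes through the saddle point; its barriers here are measured from the reactant at its lowest located minimum, at B3LYP-D3(BJ)/def2-SVP, on that level's own geometries and harmonic frequencies, the gas ideal at 1 atm, 298.15 K. Zero-point energy, thermal enthalpy and entropy all change on the way up; the first two changes, and minus the temperature times the third, make the electronic barrier a free energy of activation. In electronic energy the barrier is 1.8 kcal/mol, in free energy 0.9 kcal/mol: this step's correction comes to -0.9 kcal/mol. The entropy term alone comes to -0.1 kcal/mol: a single molecule keeps its translation and nearly all its rotation on the way to the saddle point. 53 steps of the class are counted: their median correction is -0.8 kcal/mol, and four of five run from -1.0 kcal/mol to -0.7 kcal/mol; this step's correction lies inside that range. Once 0.8 kcal/mol was taken off, the electronic barrier came within the margin, 0.2 kcal/mol, of the barrier in free energy in at least four of five counted steps; estimate a further step likewise. Here: 1.0 kcal/mol with the median correction, 0.9 kcal/mol by the calculation: 0.1 kcal/mol apart, inside the margin.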